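Look at the two reactions as drawn. With the methoxycarbonyl member you have `CCC(=O)[N-:4][N+:1](C)=[CH2:3].COC(=O)[CH:5]=[CH2:9]>>CCC(=O)[N:4]1[N:1](C)[CH2:3][CH2:9][C@H:5]1C(=O)OC`, and with the methyl member you have `CCC(=O)[N-:4][N+:1](C)=[CH2:3].C[CH:5]=[CH2:9]>>CCC(=O)[N:4]1[N:1](C)[CH2:3][CH2:9][C@H:5]1C`. The dipole is the same in both: N4 carries the propanoyl group and a formal negative charge, N1 carries a methyl group and a formal positive charge, and C3 is a bare methylene end. What differs between the reactions? Only the group on C5: methoxycarbonyl in one, methyl in the other. Which bonds must form? C3-C9 forms between the two methylene ends, and N4-C5 forms between the anionic nitrogen and the substituted carbon. The product as drawn holds a five-membered ring with the two nitrogens side by side. Where does the varied group sit, then? Directly on C5, an atom that gains a bond.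

What would you predict from the structures alone? The forecaster reasoned that the dipole would act as a nucleophile toward the empty orbital of the alkene. The ester group should lower that empty orbital. The methyl group was thought to raise it. The forecaster argued that the shared dipole would keep the deformation cost alike, and that the difference would lie in the interaction with the alkene. The forecaster concluded that the methoxycarbonyl member would have the lower barrier, and it guessed a size for the gap.

Here the level is ωB97M-V/def2-TZVP//B3LYP-D3(BJ)/def2-SVP in the gas phase, energies are told in electronic energy and a barrier is measured from the separated molecules, save where something else is named. Each member's transition state is the endo one; the exo paths are not compared here. Now the order of the two members. The blind forecast that the methoxycarbonyl member would have the lower barrier holds: the barrier in electronic energy above the separated molecules at ωB97M-V/def2-TZVP//B3LYP-D3(BJ)/def2-SVP in the gas phase for the methyl member, 12.6 kcal/mol, is higher than that for the methoxycarbonyl member, 7.7 kcal/mol. The blind forecast of 5.0 kcal/mol for the gap by which the methoxycarbonyl member would lie below the other, both barriers taken in electronic energy above the separated molecules at ωB97M-V/def2-TZVP//B3LYP-D3(BJ)/def2-SVP in the gas phase, came out 0.1 kcal/mol too large, which counts as a hit. Write it in your notes from one member to the other: the barrier in electronic energy above the separated molecules at ωB97M-V/def2-TZVP//B3LYP-D3(BJ)/def2-SVP in the gas phase of the methoxycarbonyl member lies 4.9 kcal/mol below that of the methyl member.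

Now to the transition states. The varied group sits on C5, and the bond to ask about is N4-C5. N4-C5 at the transition state of the methyl member, 2.35 Å, is shorter than that bond at the transition state of the methoxycarbonyl member, 2.41 Å. What of the bond at the other end of the alkene? C3-C9 at the transition state of the methyl member, 2.20 Å, is longer than that bond at the transition state of the methoxycarbonyl member, 2.11 Å.

How far have the two bonds come? You need a definition here: bond orders are Wiberg bond orders in the IAO basis, at B3LYP-D3(BJ)/def2-SVP. The mean share of their change in bond order that the two forming bonds have made at the transition state of the methyl member, 31%, and that at the transition state of the methoxycarbonyl member, 31%, are about the same. The transition state is early in both members. And how evenly do the two bonds change? The synchronicity at the transition state of the methoxycarbonyl member, 0.69, is smaller than that at the transition state of the methyl member, 0.83. Within the methoxycarbonyl member you can name the order of the pair: at the transition state of the methoxycarbonyl member, C3-C9 is further along than N4-C5.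

Where does the step end? The reaction energy in electronic energy between the separate, relaxed molecules of the two sides at ωB97M-V/def2-TZVP//B3LYP-D3(BJ)/def2-SVP in the gas phase for the methyl member, -48.9 kcal/mol, and that for the methoxycarbonyl member, -49.7 kcal/mol, are about the same.

Does the C3-C9 distance at the transition state go along with the barrier here?

In this pair the lower barrier in electronic energy above the separated molecules at ωB97M-V/def2-TZVP//B3LYP-D3(BJ)/def2-SVP in the gas phase goes with the shorter C3-C9 distance at the transition state.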